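In `[CH:3]#[N+:9][NH-:8].C/[CH:4]=[CH:7]/C=O>>C[C@H:4]1[NH:8][N:9]=[CH:3][C@@H:7]1C=O`, which bonds have to be made and broken: C3-C7 and N8-C4 alone, or others as well?

The step drawn here, read from left to right, is a 1,3-dipolar cycloaddition of a nitrile imine to an alkene.

What are the two molecules? The nitrile imine is a chain of three heavy atoms: C3, N9 and N8. C3 bears one hydrogen and is triply bonded to N9, which carries a formal positive charge. N8 bears one hydrogen and a formal negative charge. The alkene is a chain of four carbons: C4 bears the methyl group, C7 bears the formyl group, and C4 and C7 share a double bond, drawn trans.

Which bonds form? Two do, and each joins one molecule to the other. C3-C7 is a new carbon-carbon bond, running from the carbon end of the nitrile imine to the alkene carbon that bears the formyl group. N8-C4 is a new carbon-nitrogen bond, running from the nitrogen end of the nitrile imine to the alkene carbon that bears the methyl group.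

What becomes of the bonds already there? As drawn, none of them breaks. C7-C4 drops to a single bond. C3-N9, a triple bond in the nitrile imine, is a double bond in the product. N9-N8 is drawn as a single bond on both sides of the arrow.

What is new in the product? It has a five-membered ring of three carbons and two nitrogens, and it carries no formal charges. C4 and C7 are now stereocentres, each with the configuration drawn, and each keeps its own group and one hydrogen.

Counted from the separated molecules; in this class two molecules meet at the saddle point; all at B3LYP-D3(BJ)/def2-SVP in the gas phase, the geometries and harmonic frequencies too.

Vibrations keep half a quantum each even at absolute zero: the zero-point energy; its change on the way to the saddle point goes into the barrier.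

This reaction's barrier: 2.9 kcal/mol in electronic energy, 4.4 kcal/mol with zero-point energy; the correction is +1.5 kcal/mol.

176 reactions counted for the class: a median correction of +1.4 kcal/mol, four in five between +0.8 kcal/mol and +1.6 kcal/mol.

Adding 1.4 kcal/mol to the electronic barrier of each of these reactions gave the one with zero-point energy to within 0.6 kcal/mol in at least four cases in five: the margin to keep.

Here: 2.9 kcal/mol plus 1.4 kcal/mol makes 4.3 kcal/mol, against 4.4 kcal/mol computed: 0.1 kcal/mol apart, inside the margin.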